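`CC[C:3](=[O:1])/[CH:9]=[C:8](/C)[O:7][C:4](=O)c1ccc(Cl)cc1`

What does the group on C4 do to the step that carries C4 from O7 to O1?

One group is exchanged and nothing else: C4 bears 4-chlorophenyl in `CC[C:3](=[O:1])/[CH:9]=[C:8](/C)[O:7][C:4](=O)c1ccc(Cl)cc1>>CC/[C:3]([O:1][C:4](=O)c1ccc(Cl)cc1)=[CH:9]/[C:8](C)=[O:7]` and (methoxycarbonyl)methyl in `CC[C:3](=[O:1])/[CH:9]=[C:8](/C)[O:7][C:4](=O)CC(=O)OC>>CC/[C:3]([O:1][C:4](=O)CC(=O)OC)=[CH:9]/[C:8](C)=[O:7]`. In the first of these, C4 is attached to a ring carbon. In the second, it is attached to a methylene carbon that carries a further ester group. In both reactants C3 carries O1 as a ketone, while O7 links C8 to C4, the carbonyl carbon of the ester. In both members O1-C4 forms and O7-C4 breaks. C3-C9 rises to a double bond and C8-O7 rises to a double bond, while O1-C3 drops to a single bond and C9-C8 drops to a single bond. The varied group stands directly on C4, an atom that gains one bond and loses another.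

How high is the barrier with each group? At each transition state, how long are O1-C4 and O7-C4, and how far has each bond come? Where does the step end?

For the energies, barriers are counted from the reactant at its lowest located minimum; unless something else is named they are given in electronic energy, in the gas phase, at ωB97M-V/def2-TZVP//B3LYP-D3(BJ)/def2-SVP. On the barrier, going from the 4-chlorophenyl member to the (methoxycarbonyl)methyl member lowers the barrier in electronic energy above the reactant at its lowest located minimum at ωB97M-V/def2-TZVP//B3LYP-D3(BJ)/def2-SVP in the gas phase by 1.9 kcal/mol, from 16.2 kcal/mol to 14.3 kcal/mol.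

Then the transition states. By bond order is meant the Wiberg bond order in the IAO basis, at B3LYP-D3(BJ)/def2-SVP. The change was made at C4, and both bonds in question end at that carbon. The next thing to ask for is their lengths, member by member. O1-C4 at the transition state of the 4-chlorophenyl member, 1.72 Å, and O7-C4, 1.71 Å, are about the same. In the other member, O1-C4 at the transition state of the (methoxycarbonyl)methyl member, 1.70 Å, and O7-C4, 1.68 Å, are about the same.

How far has each of these two bonds come? At the transition state of the 4-chlorophenyl member, O1-C4 and O7-C4 are about equally far along, and at the transition state of the (methoxycarbonyl)methyl member, O1-C4 and O7-C4 are about equally far along. Set side by side, the two members are about the same in the O1-C4 distance, the share of its change in bond order that O1-C4 has made and the share of its change in bond order that O7-C4 has made, all at the transition state. As for its place on the path, the transition state is central in both members.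

Where does each step end? The reaction energy in electronic energy between the separate, relaxed molecules of the two sides at ωB97M-V/def2-TZVP//B3LYP-D3(BJ)/def2-SVP in the gas phase for the 4-chlorophenyl member, 0.4 kcal/mol, and that for the (methoxycarbonyl)methyl member, -0.4 kcal/mol, are about the same.

For the method of the geometries, the barrier in electronic energy above the reactant at its lowest located minimum at B3LYP-D3(BJ)/def2-SVP in the gas phase for the 4-chlorophenyl member, 15.4 kcal/mol, is higher than that for the (methoxycarbonyl)methyl member, 12.3 kcal/mol.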